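`N#[C:1]/[C:6](N)=[CH:5]\[OH:8]`

The drawing of the reactant shows C6 bearing an amino group and the cyano group, whose carbon is C1, and C5, at the other end of the carbon-carbon double bond, bearing one hydrogen and the hydroxyl group, whose oxygen is O8: `N#[C:1]/[C:6](N)=[CH:5]\[OH:8]>>N[C:6]#[CH:5].N#[C:1][OH:8]`. A class here gathers steps in which the same bonds change; in this step a carbon-oxygen bond forms, a carbon-carbon bond breaks, a carbon-oxygen bond breaks and a carbon-carbon double bond becomes a triple bond; its fellow members are steps that start from one molecule, from a public data set, recomputed here. Of a structure only the changing bonds, and which of them have an atom in common, decide on membership; 10 non-hydrogen atoms is the largest member's size. The reactant is a single open-chain molecule, an alkene that is an enol at C5 and an enamine at C6, with a nitrile carbon attached at C6. The double bond is drawn with the cyano group and the hydroxyl group on the same side. C1 is bonded to its nitrogen by a triple bond and to C6 by a single bond, and C6 carries no hydrogen. One new bond forms between O8 and C1, and two bonds break, C6-C1 and C5-O8. At the saddle point the reacting atoms C1, C6, C5 and O8 form a ring of four atoms. Two molecules result: aminoacetylene, whose C6-C5 bond is now a triple bond, with the amino group on C6 and the hydrogen on C5, and cyanic acid, in which C1 now bears the hydroxyl group in place of its bond to C6. Electronic energies in the gas phase, barriers from the minimum at the reactant end of the path; both levels on geometries from B3LYP-D3(BJ)/def2-SVP. Between B3LYP/def2-SVP and B3LYP-D3(BJ)/def2-SVP this step's barrier moves by -0.4 kcal/mol: from 86.0 kcal/mol to 85.6 kcal/mol. Of its class 87 steps are computed alike: for them that move has a median of +0.1 kcal/mol, and eight of ten lie between -0.6 kcal/mol and +0.7 kcal/mol: this step lies inside that span. In the median the class hardly moves, by +0.1 kcal/mol: what matters is the allowance; for a next step of this class computed alike, add the class's median to its barrier at B3LYP/def2-SVP and allow 0.7 kcal/mol either way for the barrier at B3LYP-D3(BJ)/def2-SVP: in the class itself that held for eight of ten or more of the steps. This step's own barriers, 86.0 kcal/mol at B3LYP/def2-SVP and 85.6 kcal/mol at B3LYP-D3(BJ)/def2-SVP, differ by 0.4 kcal/mol; with the median added the sum reads 86.1 kcal/mol and misses by 0.5 kcal/mol: within the allowance; on this step the median added makes the miss larger, not smaller. The 87 steps counted include this step.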